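`O=C(C(F)(F)F)[C:3]1=[CH:8][C:2](=O)[C@@H:4]1F`

The bonds to settle are C2-C4, C2-C8, C3-C4 and C8-C3, all of them in `O=C(C(F)(F)F)[C:3]1=[CH:8][C:2](=O)[C@@H:4]1F>>O=C(C(F)(F)F)/[C:3]([CH:8]=[C:2]=O)=[CH:4]/F`. The step drawn here, read from left to right, is an electrocyclic ring opening of a cyclobutenone to a vinylketene. On the left stands `O=C1C=C(C(=O)C(F)(F)F)[C@H]1F`, on the right `O=C=C/C(=C\F)C(=O)C(F)(F)F`.

I start by walking round the left-hand molecule, the way I would check a drawing before ordering anything. It is a four-membered ring of carbon atoms, with a ketone and a double bond in it. C2 is the ketone carbon of the ring, and its ring neighbours are C8 and C4. C8 carries one hydrogen and is double-bonded to C3. C3 is joined to C4, which closes the ring. C4 is the one saturated ring carbon: it carries one hydrogen and one fluorine, and it is a stereocentre as drawn. C3 carries the side chain, a second ketone whose carbonyl carbon is bonded to the trifluoromethyl group. That trifluoroacetyl group stands on C3, directly next to both C4 and C8. The fluorine stands on C4, at one end of the bond that has to go.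

Now the changes, one at a time. C2-C4 breaks, and it is the one bond that breaks. No new bond forms between atoms that were unconnected. The other three bonds only change their order. C2-C8 rises to a double bond, so C2 ends up with double bonds to both C8 and its oxygen, and that is the ketene end. C3-C4 rises to a double bond. C8-C3 drops to a single bond. The double bond that joined C3 to C8 on the left therefore joins C3 to C4 on the right.

The right-hand molecule is an open chain with C3 as its branch point, holding the trifluoroacetyl group, C8 and C4. C8 keeps its hydrogen and is joined to C2, which keeps its oxygen. C4 keeps its hydrogen and its fluorine and is no longer a stereocentre. The side-chain ketone and the trifluoromethyl group are drawn the same on both sides. One molecule goes in and one molecule comes out, with the same atoms.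

Counted from the minimum at the reactant end of the path, the energies are electronic, at B3LYP-D3(BJ)/def2-SVP in the gas phase; how far a bond has come is measured by the share made of its change in Wiberg bond order from end to end of the path. The barrier comes to 31.5 kcal/mol, the reaction energy to -11.6 kcal/mol. At the saddle point C2-C4 measures 2.07 Å (bond order 0.42). At the saddle point the breaking bond has come 56% of its way; its class, 632 steps computed alike, has a median of 59%, with eight of ten from 56% to 63%: this step lies at the lower edge of that span, within a point of its end. Halved at the median of their reaction energies, -1.5 kcal/mol, these steps show a median of 58% at the saddle points of the half with the lower reaction energies and of 60% in the other half: in this class the bonds have come less far at the saddle points of the steps with the lower reaction energies; this step is of the half with the lower reaction energies. Its class beside two others computed alike, in the order of their median reaction energies; each gives that median and the median of how far the bonds have come at the saddle points: a 1,3-dipolar cycloaddition of a nitrile imine to an alkyne, 149 steps: -107.9 kcal/mol, 15%; a cycloreversion of a primary ozonide to a carbonyl oxide and a carbonyl compound, 32 steps: -10.1 kcal/mol, 54%; this step's class, 632 steps: -1.5 kcal/mol, 59%. Eight of ten or more of the steps of this step's class keep within 4 points of its median; allow for as much on a next step of the class; less far the lower that next step's reaction energy.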